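Bonds to account for in `C[C:2]1=[CH:3][CH:8]=[C:4]([N+](=O)[O-])[CH2:5][S:7](=O)(=O)[CH2:1]1>>C[C:2](/[CH:3]=[CH:8]\[C:4]([N+](=O)[O-])=[CH2:5])=[CH2:1].O=[S:7]=O`: C5-S7 and C1-S7 break, and the other changes are double bonds shifting along the carbon chain.

As drawn, from left to right, this step is a cheletropic loss of sulfur dioxide from a 2,7-dihydrothiepine 1,1-dioxide to a hexa-1,3,5-triene whose middle double bond is cis along the chain.

The reactant `C[C:2]1=[CH:3][CH:8]=[C:4]([N+](=O)[O-])[CH2:5][S:7](=O)(=O)[CH2:1]1` is a seven-membered ring of six carbons and one sulfur. S7 carries two oxygens and has the methylene carbons C1 and C5 as its neighbours. Going round from C1, the ring runs through C2, C3, C8 and C4 to C5, with double bonds at C3-C2 and C4-C8. C2 carries a methyl group and C4 a nitro group; C3 and C8 each bear one hydrogen. Note for later: no new sigma bond forms in this step. C5-C4, C8-C3 and C2-C1 each rise to a double bond, and C4-C8 and C3-C2 each drop to a single bond. The open chain `[CH2:1]=[C:2](C)/[CH:3]=[CH:8]\[C:4](=[CH2:5])[N+](=O)[O-]` now ends in two methylene groups at C1 and C5, and S7 leaves with its two oxygens as `O=S=O`, bonded to no carbon.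

Electronic energies in the gas phase, barriers from the reactant at its lowest located minimum; both levels on geometries from B3LYP-D3(BJ)/def2-SVP. Between B3LYP-D3(BJ)/def2-SVP and ωB97M-V/def2-TZVP this step's barrier moves by +16.2 kcal/mol: from 20.5 kcal/mol to 36.7 kcal/mol. In its class the 137 steps computed alike have a median move of +16.9 kcal/mol; eight of ten of those steps lie between +16.2 kcal/mol and +17.3 kcal/mol: this step lies at the lower edge of that span. The class's median added to the barrier at B3LYP-D3(BJ)/def2-SVP estimates the barrier at ωB97M-V/def2-TZVP for a next step computed alike, 0.7 kcal/mol being the allowance: in eight of ten cases or more a counted step stayed within the allowance. With no median added, this step's two barriers, 20.5 kcal/mol and 36.7 kcal/mol, are 16.2 kcal/mol apart; the median puts the sum at 37.4 kcal/mol, a distance of 0.7 kcal/mol: within the allowance. This step belongs to the 137 steps counted.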